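The bromine atom of the nitrile oxide `Br[C:7]#[N+:5][O-:3]` sits on C7, and C7 is triple-bonded to N5. N5 carries a formal positive charge and bears O3, which carries a formal negative charge. C7, N5 and O3 thus form an open chain with bromine at its carbon end, and the molecule holds no hydrogen atom. The partner, `C[C:6]1=[CH:4]CCCC1=O`, is a six-membered ring ketone with a carbon-carbon double bond between C6 and C4. C6 bears a methyl group and is joined directly to the carbonyl carbon. C4 bears one hydrogen atom and is joined to a methylene group of the ring. The two ends of the double bond therefore differ as drawn: C6 carries the methyl group and the neighbouring carbonyl, and C4 carries the hydrogen.

The product is `C[C@@:6]12C(=O)CCC[C@@H:4]1[O:3][N:5]=[C:7]2Br`. Read against the reactants, it has C7 bonded to C6 and O3 bonded to C4, so the carbon end of the chain has joined the methyl-bearing carbon and the oxygen end has joined the carbon with the hydrogen. C6 is now a quaternary carbon, bonded to the methyl group, the carbonyl carbon, C4 and C7. C4 is bonded to its hydrogen, the ring methylene group, O3 and C6. Bromine stays on C7, the ketone stays as drawn, and every atom of both reactants appears in the product. The new five-membered ring runs through C6, C4, O3, N5 and C7, and it shares the C6-C4 edge with the six-membered ring, so the product is a fused bicycle. C6 and C4 are stereocentres as drawn. At the saddle point the reacting atoms form a ring of five atoms.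

No structure was relaxed in a solvent: each number there rests on single points at the gas-phase geometries and is set against the gas phase; energies are electronic, at B3LYP-D3(BJ)/def2-SVP, the barrier counted from the complex of the two partners; 0.5 kcal/mol or less counts as about the same. The calculation assigns this step a barrier of 11.7 kcal/mol in the gas phase. In acetonitrile the conductor-like model raises the barrier by 0.4 kcal/mol and SMD lowers it by 0.2 kcal/mol: both count as about the same as in the gas phase. O3 and N5 remain bonded to each other in the product as drawn. In toluene the conductor-like model raises the barrier by 0.3 kcal/mol and SMD raises it by 0.1 kcal/mol: both count as about the same as in the gas phase. Acetonitrile and toluene leave the barrier about where the other does, 0.1 kcal/mol apart, both in the conductor-like model. By charge is meant the IAO charge. The labelled atoms are C7, N5 and O3 of the nitrile oxide chain and the ring carbons C6 and C4; at them C7-C6 and O3-C4 form, C7-N5 drops to a double bond and C6-C4 drops to a single bond. Signs aside, the labelled atoms bear 0.28 e less charge at the transition state than at the reactant end of the path. Of every 100 steps computed alike whose labelled atoms bear over 0.10 e less charge, signs aside, at the transition state, acetonitrile in the conductor-like model lowers the barrier in 31, leaves it about the same in 36 and raises it in 33: this step is one of the 36 with about the same barrier; in SMD acetonitrile leaves this step's barrier about the same.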